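Start with what the drawing shows. In `C/[CH:6]=[CH:4]/[CH2:1][CH2:8]/[CH:9]=[CH:7]/[N+](=O)[O-]` a methyl group sits on C6 and a nitro group sits on C7; each of these carbons is the outer end of a double bond, C6-C4 on one side and C9-C7 on the other. Between the two alkenes lie the two methylene carbons C1 and C8, joined to each other. The product is `C[C@@H:6]([CH:4]=[CH2:1])[C@@H:7]([N+](=O)[O-])[CH:9]=[CH2:8]`. Comparing the two drawings, C6-C7 forms and C1-C8 breaks. C6-C4 drops to a single bond, and so does C9-C7. C4-C1 rises to a double bond, and C8-C9 does likewise. The methyl-bearing and the nitro-bearing carbon become neighbours, each now carrying a vinyl group.

What does the saddle point look like? In the optimised structure the reacting atoms form a ring of six atoms, in a chair shape. The saddle point and both minima were located at B3LYP-D3(BJ)/def2-SVP in the gas phase; each further level is a single point on those structures.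

What has to be settled before any energy is quoted? The convention: unless something else is named, an energy here is an electronic energy at B3LYP-D3(BJ)/def2-SVP in the gas phase, and a barrier is counted from the reactant at its lowest located minimum.

How high is the barrier at the level of the geometries? The calculation gives a barrier of 30.4 kcal/mol in electronic energy above the reactant at its lowest located minimum at B3LYP-D3(BJ)/def2-SVP in the gas phase.

What does a sceptic want next? The same quantity at the remaining levels, one name after another. Next comes a barrier of 35.6 kcal/mol in electronic energy above the reactant at its lowest located minimum at B3LYP/def2-SVP//B3LYP-D3(BJ)/def2-SVP in the gas phase. With the other functional and the same basis set, the single points yield a barrier of 38.0 kcal/mol in electronic energy above the reactant at its lowest located minimum at ωB97X-D/def2-SVP//B3LYP-D3(BJ)/def2-SVP in the gas phase. The last level in the series returns a barrier of 37.7 kcal/mol in electronic energy above the reactant at its lowest located minimum at ωB97X-D/6-311+G(d,p)//B3LYP-D3(BJ)/def2-SVP in the gas phase.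

Where does the product lie against the reactant? The geometry's own level has a reaction energy in electronic energy between the separate, relaxed molecules of the two sides at B3LYP-D3(BJ)/def2-SVP in the gas phase that comes to 3.1 kcal/mol. Then there is a reaction energy in electronic energy between the separate, relaxed molecules of the two sides at B3LYP/def2-SVP//B3LYP-D3(BJ)/def2-SVP in the gas phase that comes to 5.9 kcal/mol. The third entry is a reaction energy in electronic energy between the separate, relaxed molecules of the two sides at ωB97X-D/def2-SVP//B3LYP-D3(BJ)/def2-SVP in the gas phase that comes to 2.7 kcal/mol. The fourth is a reaction energy in electronic energy between the separate, relaxed molecules of the two sides at ωB97X-D/6-311+G(d,p)//B3LYP-D3(BJ)/def2-SVP in the gas phase that comes to 2.0 kcal/mol.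

How far does each barrier stand from that of the geometry's own level? Taking the levels in the same order, in electronic energy in the gas phase, the change from B3LYP-D3(BJ)/def2-SVP to B3LYP/def2-SVP//B3LYP-D3(BJ)/def2-SVP raises the barrier, counted from the reactant at its lowest located minimum, by 5.2 kcal/mol. Likewise, in electronic energy in the gas phase, the change from B3LYP-D3(BJ)/def2-SVP to ωB97X-D/def2-SVP//B3LYP-D3(BJ)/def2-SVP raises the barrier, counted from the reactant at its lowest located minimum, by 7.6 kcal/mol. Finally, in electronic energy in the gas phase, the change from B3LYP-D3(BJ)/def2-SVP to ωB97X-D/6-311+G(d,p)//B3LYP-D3(BJ)/def2-SVP raises the barrier, counted from the reactant at its lowest located minimum, by 7.3 kcal/mol.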